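How far is the barrier of this step corrected from one kind of energy to the other, and what margin do I keep on a further step of its class?

Let us begin with the groups on the reacting atoms, as the drawing has them: `C[CH2:2][N:5](N)[C:4](N)=O>>C/[CH:2]=[N:5]\N.N[CH:4]=O`. The steps of one class all share one pattern of changing bonds between the same elements; in this step a carbon-hydrogen bond forms, a carbon-hydrogen bond breaks, a carbon-nitrogen bond breaks and a carbon-nitrogen single bond becomes a double bond; the members are steps that start from one molecule, taken from two public data sets and computed anew. Membership goes by the changing bonds and by which of them share an atom, not by what else the molecule bears; the largest member has 10 non-hydrogen atoms.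

The reactant `C[CH2:2][N:5](N)[C:4](N)=O` is a neutral open chain with N5 at its centre. N5 bears three groups: an amino group, an ethyl group whose methylene carbon is C2, and the carbonyl carbon C4. C2 carries a methyl group and two hydrogens, one of which is H2. C4 carries the carbonyl oxygen and a second amino group. C2 and C4 have N5 as their common neighbour, and no bond joins them to each other. In this step C2-H2 breaks and C4-H2 forms, N5-C4 breaks, and C2-N5 rises to a double bond. At the saddle point, C2, H2, C4 and N5 form a ring of four atoms. One molecule gives two. One product is the hydrazone `C/[CH:2]=[N:5]\N`, where C2 now bears one hydrogen beside its methyl group, and N5 bears the amino group beside its double bond. The other is formamide `N[CH:4]=O`, where C4 now bears the former H2 in place of N5.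

Both barriers count from the minimum at the reactant end of the path, at B3LYP-D3(BJ)/def2-SVP, with geometries and harmonic frequencies of that level, as an ideal gas at 298.15 K and 1 atm; in this class one molecule passes through the saddle point. The Gibbs free energy of activation is the electronic barrier plus the changes in zero-point energy and thermal enthalpy, plus the entropy term, which is minus the temperature times the change in entropy. This step's barrier goes from 91.6 kcal/mol in electronic energy to 87.7 kcal/mol in free energy: by -3.9 kcal/mol. Over 83 counted steps of the class: a median correction of -3.5 kcal/mol, -5.1 kcal/mol to -2.4 kcal/mol for four in five; this step's correction lies inside that range. The rule to carry over: electronic barrier less 3.5 kcal/mol gives the barrier in free energy, within 1.6 kcal/mol for at least four in five counted steps. For this step the median correction gives 88.1 kcal/mol, the computed barrier 87.7 kcal/mol: a gap of 0.4 kcal/mol, inside the margin.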